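I start with the bonds. In `COC(=O)[N-:9]/[N+:5](C)=[N:3]/C.CO[C:4]#[CH:7]>>COC(=O)[N:9]1[N:5](C)[N:3](C)[C:4](OC)=[CH:7]1`, N3-C4 forms and N9-C7 forms. No bond breaks outright. N3-N5 is drawn double on the left and single on the right. C4-C7 is drawn triple on the left and double on the right.

Now the groups. On the left, N9 carries the methoxycarbonyl group and a formal negative charge. N5 carries a methyl group and a formal positive charge. N3 carries a methyl group. C4 carries the methoxy group, and C7 carries a hydrogen. The three nitrogens stay in one chain, and its two ends, N9 and N3, reach the two alkyne carbons. The product `COC(=O)N1C=C(OC)N(C)N1C` holds a five-membered ring.

The step drawn here, read from left to right, is a 1,3-dipolar cycloaddition of an azimine to an alkyne.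

I have three questions. How high is the barrier of this step? From which starting point do I count it? How far does the number move when I change the method on the same structures, and how far when I change the medium?

I need an energy now. What follows is electronic energy at ωB97M-V/def2-TZVP on geometries from B3LYP-D3(BJ)/def2-SVP in the gas phase wherever nothing else is named, with each barrier counted from the separated molecules. The saddle point carries a barrier of 12.0 kcal/mol in electronic energy above the separated molecules at ωB97M-V/def2-TZVP//B3LYP-D3(BJ)/def2-SVP in the gas phase.

The separated molecules are one starting point. The minimum at the reactant end of the path is another. The climb from there comes out as a barrier of 17.2 kcal/mol in electronic energy above the complex of the two partners at ωB97M-V/def2-TZVP//B3LYP-D3(BJ)/def2-SVP in the gas phase.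

I check the gap between the two zeros with the method that made the structures. Counted from the complex of the two partners the barrier in electronic energy at B3LYP-D3(BJ)/def2-SVP in the gas phase is 6.9 kcal/mol higher than counted from the separated molecules. The depth of the complex is no sharp number here: in a double-zeta basis close partners borrow each other's basis functions, and that lowers both the complex and the transition state by a few kcal/mol against the separated molecules.

Next comes the method. I hold the structures fixed and put the candidates side by side. In the calculation, keeping the structures of the saddle point and of the minima on both sides as B3LYP-D3(BJ)/def2-SVP gave them, the barrier in electronic energy above the separated molecules in the gas phase is 5.4 kcal/mol at B3LYP-D3(BJ)/def2-SVP, 12.3 kcal/mol at B3LYP/6-31G(d), 10.3 kcal/mol at M06-2X/6-311+G(d,p), 14.3 kcal/mol at ωB97X-D/def2-TZVP and 12.0 kcal/mol at ωB97M-V/def2-TZVP.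

I take each shift in turn. Set against B3LYP-D3(BJ)/def2-SVP, B3LYP/6-31G(d)//B3LYP-D3(BJ)/def2-SVP raises the barrier, counted from the separated molecules, by 6.9 kcal/mol, both in electronic energy in the gas phase. Then, set against B3LYP-D3(BJ)/def2-SVP, M06-2X/6-311+G(d,p)//B3LYP-D3(BJ)/def2-SVP raises the barrier, counted from the separated molecules, by 4.9 kcal/mol, both in electronic energy in the gas phase. And set against B3LYP-D3(BJ)/def2-SVP, ωB97X-D/def2-TZVP//B3LYP-D3(BJ)/def2-SVP raises the barrier, counted from the separated molecules, by 8.9 kcal/mol, both in electronic energy in the gas phase.

Last, the surroundings. I have two solvents and two continuum models for each. For the first solvent, going from the gas phase to a conductor-like polarizable continuum model of acetonitrile at B3LYP-D3(BJ)/def2-SVP, in electronic energy, raises the barrier, counted from the separated molecules, by 5.6 kcal/mol, and going from the gas phase to the SMD (solvation model based on density) continuum model of acetonitrile at B3LYP-D3(BJ)/def2-SVP, in electronic energy, raises the barrier, counted from the separated molecules, by 4.5 kcal/mol. For the second solvent, going from the gas phase to a conductor-like polarizable continuum model of toluene at B3LYP-D3(BJ)/def2-SVP, in electronic energy, raises the barrier, counted from the separated molecules, by 3.1 kcal/mol, and going from the gas phase to the SMD (solvation model based on density) continuum model of toluene at B3LYP-D3(BJ)/def2-SVP, in electronic energy, raises the barrier, counted from the separated molecules, by 1.7 kcal/mol.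

Where does the step lead? I go to the far end of the path, to the closed ring.

The step has a reaction energy of -60.4 kcal/mol in electronic energy between the minima at the two ends of the path at ωB97M-V/def2-TZVP//B3LYP-D3(BJ)/def2-SVP in the gas phase.

The path has a reaction energy of -59.6 kcal/mol in electronic energy between the minima at the two ends of the path at B3LYP-D3(BJ)/def2-SVP in the gas phase.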